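At the reactant end of the path the atoms are bonded as in two separate molecules, the azide `Clc1ccc([N:3]=[N+:8]=[N-:4])cc1` and the ketone `C=CC(=O)[CH:9]=[CH2:6]`. The step as drawn is `Clc1ccc([N:3]=[N+:8]=[N-:4])cc1.C=CC(=O)[CH:9]=[CH2:6]>>C=CC(=O)[C@@H:9]1[N:4]=[N:8][N:3](c2ccc(Cl)cc2)[CH2:6]1`. As drawn, from left to right, this step is a 1,3-dipolar cycloaddition of an azide to an alkene.

Reading along the chain of the azide, N3 carries the chlorine-bearing benzene ring and is bonded to N8, the central nitrogen, which bears a formal positive charge. N8 is bonded in turn to N4, the terminal nitrogen, which bears a formal negative charge. In the ketone, C9 is the carbon of the double bond C6-C9 that stands directly on the carbonyl carbon, and C6 is the methylene end of that double bond. The carbonyl carbon carries a second vinyl group, and that group keeps its double bond in the product `C=CC(=O)[C@H]1CN(c2ccc(Cl)cc2)N=N1`.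

The drawn product holds a five-membered ring. Going round that ring one meets N3, N8, N4, C9 and C6. Two bonds form, N3-C6 and N4-C9. C6-C9 drops to a single bond, and N3-N8 drops to a single bond too. In the drawn product N3 has three neighbours, namely a carbon of the benzene ring, N8 and C6, while N4 has two, N8 and C9. The formal charges of the azide are absent from that drawing.

The drawing leaves open where the transition state lies, how far the forming bonds have come there and how high it stands. These are matters for the calculation. What follows is electronic energy at B3LYP-D3(BJ)/def2-SVP in the gas phase, with each barrier counted from the complex of the two partners, wherever nothing else is named. Charges are IAO charges and bond orders are Wiberg bond orders in the IAO basis.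

The atoms to look at are the pairs N3 with C6 and N4 with C9. The point at 2% of the stretch of the path in which the bonds change has an electronic energy at B3LYP-D3(BJ)/def2-SVP in the gas phase of 8.2 kcal/mol above the complex of the two partners, with 2.49 Å for N3-C6 (bond order 0.07), 2.74 Å for N4-C9 (0.04).

Where does the transition state lie? The transition state comes at 45% of the stretch of the path in which the bonds change.

How far have N3-C6 and N4-C9 come there? Early or late is judged here by the bond orders: on average the two forming bonds have come 35% of their way at the transition state (early under 40%, late over 60%), which makes it early; the place on the way, in per cent of the stretch, is a second measure.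

How high does the transition state stand? The calculation gives a 16.9 kcal/mol barrier at B3LYP-D3(BJ)/def2-SVP in the gas phase, in electronic energy, above the complex of the two partners, and beside it a 20.4 kcal/mol barrier at ωB97M-V/def2-TZVP//B3LYP-D3(BJ)/def2-SVP in the gas phase, in electronic energy, above the complex of the two partners. Along the path the bonds change in one stage.

The next place to read is again at N3-C6 and N4-C9. The point at 51% of the stretch of the path in which the bonds change has an electronic energy at B3LYP-D3(BJ)/def2-SVP in the gas phase of 16.5 kcal/mol above the complex of the two partners, with 1.98 Å for N3-C6 (bond order 0.47), 2.17 Å for N4-C9 (0.38).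

From the point at 51% of that stretch the energy has 37.1 kcal/mol yet to fall to the minimum at the product end of the path. In the calculation the step has a reaction energy of -20.6 kcal/mol at B3LYP-D3(BJ)/def2-SVP in the gas phase, in electronic energy, between the minima at the two ends of the path.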